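Read as drawn, the step is `O=[S@:7](Cc1ccccc1)[O:6][CH2:5][C:4](Cl)=[CH2:1]>>O=[S:7](Cc1ccccc1)([CH2:1][C:4](Cl)=[CH2:5])=[O:6]`. S7 carries a benzyl group and a doubly bonded oxygen atom besides O6. O6 links S7 to the methylene carbon C5, and C5 stands next to C4, which bears a chlorine atom and is doubly bonded to the terminal methylene carbon C1. As drawn, from left to right, this step is a [2,3] rearrangement of an allyl sulfinate to an allyl sulfone. One bond forms, C1-S7, and one breaks, C5-O6. In the drawing, C1-C4 drops to a single bond, while C4-C5 and O6-S7 each rise to a double bond. In the product, S7 holds two doubly bonded oxygen atoms and the benzyl group, and C1 joins it to the chlorine-bearing carbon C4. At the transition state the reacting atoms S7, O6, C5, C4 and C1 form a ring of five atoms.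

Several questions stay open. How stretched are the two bonds at the saddle point, and how far has each come? Does one change before the other? Where does the saddle point lie between reactant and product? Bond orders are Wiberg bond orders in the IAO basis and charges are IAO charges, at B3LYP-D3(BJ)/def2-SVP. The path starts with C5-O6 at 1.42 Å at the reactant end of the path and ends with C1-S7 at 1.84 Å at the product end of the path. The saddle point between them has 2.53 Å for C1-S7 and 2.04 Å for C5-O6 at the transition state. Its bond orders are C1-S7 with a bond order of 0.23 and C5-O6 with a bond order of 0.38. C1-S7 has covered 31% of the way to its product bond order, and C5-O6 has covered 61% of the way to its product bond order. At the transition state, C1-S7 is less advanced than C5-O6, and along the path C5-O6 changes before C1-S7. For the position of this point, on average the two forming and breaking bonds stand at 46% of their change in bond order at the transition state, and the saddle point is central. How many stages does the path pass through? The path has a single stage.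

How is charge shared between O6 and S7 as the carbon-oxygen bond opens? The computed structures carry -0.56 e on O6 at the reactant end of the path and -0.74 e on O6 at the transition state. At sulfur, the same two points carry 1.22 e on S7 at the reactant end of the path and 1.42 e on S7 at the transition state.

How high is the saddle point, and where does the step end? Unless something else is named, barriers are counted from the reactant at its lowest located minimum and given in free energy (harmonic, 1 atm), in the gas phase, at ωB97M-V/def2-TZVP//B3LYP-D3(BJ)/def2-SVP. The calculation gives a 35.4 kcal/mol barrier in free energy (harmonic, 1 atm) above the reactant at its lowest located minimum at ωB97M-V/def2-TZVP//B3LYP-D3(BJ)/def2-SVP in the gas phase. The step closes with a reaction energy that comes to -10.6 kcal/mol in free energy (harmonic, 1 atm) between the reactant and the product, each at its lowest located minimum at ωB97M-V/def2-TZVP//B3LYP-D3(BJ)/def2-SVP in the gas phase.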